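Here is the drawing, class, and keep your eye on the labels: `O=C1O[C@@H]([C@H](O)C[OH:3])C(OCC(=O)c2ccccc2)=C1O.CN(C)c1cc[n+:2]([C:5](C)=O)cc1.CC(C)[C:9](=O)[O-:6]>>C[C:5](=O)[O:3]C[C@@H](O)[C@@H]1OC(=O)C(O)=C1OCC(=O)c1ccccc1.CC(C)[C:9](=O)[OH:6].CN(C)c1cc[n:2]cc1`. What sits around the reacting atoms? O3 is the hydroxyl oxygen on the terminal carbon of the side chain of the substrate, and it carries H3. The neighbouring carbon bears a second hydroxyl group. C5 is the carbonyl carbon of an acetyl group, and it is bonded to N2. That N2 is the ring nitrogen with the formal positive charge, and a dimethylamino group sits on the ring carbon opposite it. O6 belongs to the carboxylate of the isobutyrate, on C9, and it has the formal negative charge.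

The drawing shows an acyl transfer from an acyl pyridinium ion to an alcohol, with a carboxylate taking the proton.

Which bonds have to change? O3-C5 and H3-O6 form, while C5-N2 and O3-H3 break.

What would you expect from this drawing alone? The forecaster was shown the drawings, the changing bonds, the method and what was asked, and no number. The forecaster reasoned that the positive ring nitrogen would make C5 highly electrophilic. It expected a downhill step with the charges quenched. In the gas phase the forecaster pictured a tightly bound ion pair on the left. It thought the carbonyl would have to be distorted and the hydroxyl oriented, and it reasoned that this would cost more than a simple ion recombination. The forecaster reasoned that the addition to the carbonyl would be what must be paid for. It expected O3-C5 to be fairly short at the transition state. It thought C5-N2 would be long and weak in the reactant and should stretch in concert.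

Now to the calculation. What do the bonds that must break measure on the left of the drawing? The calculation returns a C5-N2 separation of 1.47 Å at the reactant end and O3-H3 measuring 0.99 Å at the reactant end.

And the saddle point? The optimised structure has 1.89 Å for O3-C5 and 1.24 Å for H3-O6 and 1.54 Å for C5-N2 and 1.17 Å for O3-H3 in the transition state. The guess of 1.75 Å for O3-C5 lay 0.14 Å too short. Over at the ring nitrogen, the forecast of 1.80 Å for C5-N2 lay 0.26 Å too long.

How much bonding is there in that structure? Wiberg bond orders were taken from GFN2-xTB. The forming bonds show a bond order of 0.36 for O3-C5 at the saddle and a bond order of 0.39 for H3-O6. The breaking bonds show a bond order of 0.80 for C5-N2 and a bond order of 0.43 for O3-H3. The carboxylate of the isobutyrate has a number of its own, a bond order of 1.36 for C9-O6.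

And the new bonds on the right of the drawing? Here you read O3-C5 measuring 1.37 Å in the path's last minimum and H3-O6 measuring 0.98 Å in the path's last minimum.

So how high is the climb? Barriers count from the minimum at the start of the path, in gas-phase electronic energy; at the start of the path the molecules lie together as a single complex. The neural network potential OrbMol v2 yielded the energies and coordinates. The potential approximates ωB97M-V with def2-TZVPD. A small network taught on similar steps at the potential's target DFT level corrected the electronic energies. This step has a barrier of 6.6 kcal/mol. The blind guess of 11.0 kcal/mol for the barrier lay 4.4 kcal/mol too high. Just one starting conformer and arrangement of the partners was followed.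

And the energy balance of the whole step? The products come out with an energy of reaction of -19.8 kcal/mol, from start to end of the path, the products staying together as one complex. Electronic energies contain no zero-point energy, and a hydrogen moves in this step. The path ends with the pyridine off the carbon, and a shallow adduct in between cannot be ruled out at the reference level.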